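`O=[C:8]=[CH:2]Cl.C[Si](C)(C)OC[CH:5]=[O:9]>>C[Si](C)(C)OC[C@H:5]1[C@@H:2](Cl)[C:8](=O)[O:9]1`

`O=[C:8]=[CH:2]F.C[Si](C)(C)OC[CH:5]=[O:9]>>C[Si](C)(C)OC[C@H:5]1[C@@H:2](F)[C:8](=O)[O:9]1`

The pair shown is made of two reactions of a single class: each time, from left to right as drawn, a [2+2] cycloaddition of a ketene with a carbonyl compound to a beta-lactone.

Both reactions use the same aldehyde partner, a two-carbon aldehyde that carries a trimethylsilyl ether on its other carbon; C5 is its carbonyl carbon and O9 its carbonyl oxygen. Both also make the same changes in bonding. On the left-hand side of the chloro member and of the fluoro member stand two separate molecules, this aldehyde and a ketene, with C8 as the middle carbon of the ketene and C2 as its end carbon. On the right-hand side of each stands one molecule, built around a four-membered lactone ring. That ring runs through C2, C8, O9 and C5. The right-hand side has two bonds that the left-hand side lacks: C2-C5 forms, and C8-O9 forms. C2-C8 drops to a single bond, and C5-O9 drops to a single bond. The one group that is changed is the halogen: chlorine in the chloro member, fluorine in the fluoro member. On the left-hand side it sits on C2, the ketene carbon with no bond to oxygen. On the right-hand side it sits on C2 again, now a ring carbon bonded to C5 and C8. On each side, then, the group stands directly on an atom whose bonds change.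

Structures are not part of the comparison: reactants and products are those optimised at B3LYP-D3(BJ)/def2-SVP for both levels; gas phase and electronic energy are common to the four reaction energies; two reaction energies within 1.0 kcal/mol of each other are too close to call; otherwise the more negative one is named as the lower; one definition serves both members: right-hand side less left-hand side, taken between the separate, relaxed molecules of the two sides.

The chloro member's reaction energy at B3LYP-D3(BJ)/def2-SVP amounts to -40.5 kcal/mol, the fluoro member's to -47.7 kcal/mol; the two differ by 7.2 kcal/mol, with the fluoro member the lower.

At B3LYP-D3(BJ)/def2-TZVP the reaction energy of the chloro member is -32.9 kcal/mol and that of the fluoro member -39.6 kcal/mol; the two differ by 6.7 kcal/mol, with the fluoro member the lower.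

On paper, the fluoro member's reaction forwards and the chloro member's backwards add up to an exchange, whose energy is the fluoro member's reaction energy less the chloro member's.

The step from B3LYP-D3(BJ)/def2-SVP to B3LYP-D3(BJ)/def2-TZVP changes the reaction energy of the chloro member by +7.6 kcal/mol and that of the fluoro member by +8.1 kcal/mol; the difference between the two changes by 0.5 kcal/mol, from -7.2 kcal/mol to -6.7 kcal/mol.

The count for this class covers 461 pairs built from 357 reactions: the median sizes are 6.2 kcal/mol for the shift of a reaction energy and 0.4 kcal/mol for the change of a difference; in eight pairs out of ten the change stays at 1.1 kcal/mol or less; a lower member can be named at B3LYP-D3(BJ)/def2-SVP in 393 pairs: at B3LYP-D3(BJ)/def2-TZVP the same member is lower in 382, the other in none, and the call is too close in 11; this pair is one of the pairs counted for the class.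

In the case of one more pair from this class, no correction is applied: the difference at B3LYP-D3(BJ)/def2-SVP is taken over at B3LYP-D3(BJ)/def2-TZVP, and eight times out of ten that misses by 1.1 kcal/mol or less; the lower member stays the lower in 382 of 393 pairs that can be ranked; single reaction energies are shifted at least twice as much, 6.2 kcal/mol against 0.4 kcal/mol in the median; what is measured is the change of level, not the error of either level.

For this pair the rule is off by 0.5 kcal/mol, a miss within the 1.1 kcal/mol that covers eight pairs in ten; and the fluoro member keeps the lower reaction energy from B3LYP-D3(BJ)/def2-SVP to B3LYP-D3(BJ)/def2-TZVP.

How often such an estimate holds was counted on some computed cases of the class; for further cases it may hold less often.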